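`C/[N+:9]([O-:8])=[CH:3]/C1CC1.C[C:6]#[CH:5]>>C[N:9]1[O:8][C:6](C)=[CH:5][C@H:3]1C1CC1`

`C/[N+:9]([O-:8])=[CH:3]/c1ccccc1Cl.C[C:6]#[CH:5]>>C[N:9]1[O:8][C:6](C)=[CH:5][C@H:3]1c1ccccc1Cl`

Read from left to right, both reactions drawn here are of one class: each is a 1,3-dipolar cycloaddition of a nitrone to an alkyne.

The cyclopropyl member and the 2-chlorophenyl member share one alkyne, propyne, and one nitrone core. In propyne, C6 carries the methyl group and C5 the terminal hydrogen, with the triple bond C5-C6 between them. In each nitrone, N9 has a formal positive charge and carries a methyl group and O8, which has a formal negative charge; the double bond C3-N9 links it to C3, which holds one hydrogen. The same two bonds form in both reactions: C3-C5 joins the nitrone carbon to the terminal alkyne carbon, and O8-C6 joins the nitrone oxygen to the methyl-bearing alkyne carbon. C3-N9 drops to a single bond, and C5-C6 becomes a double bond. No bond is drawn as breaking. The one change is the group on C3, an atom of the new bond C3-C5: the cyclopropyl member has a cyclopropyl ring there, attached through one ring carbon, and the 2-chlorophenyl member has a benzene ring with chlorine on the carbon next to the point of attachment. Each product is a neutral five-membered ring of N9, O8, C6, C5 and C3, with methyl groups on N9 and C6 and the varied group on C3, a stereocentre as drawn.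

The geometries come from B3LYP-D3(BJ)/def2-SVP for both levels; all barriers here are electronic energies in the gas phase; the two barriers have one kind of zero: the separated molecules; at 1.0 kcal/mol or less a gap counts as too close to call. The cyclopropyl member comes to a barrier of 9.5 kcal/mol at B3LYP-D3(BJ)/def2-SVP, the 2-chlorophenyl member to one of 10.7 kcal/mol, a gap of 1.2 kcal/mol with the cyclopropyl member as the lower. For the cyclopropyl member the barrier at ωB97M-V/def2-TZVP is 13.9 kcal/mol, for the 2-chlorophenyl member it is 14.5 kcal/mol: the two lie 0.6 kcal/mol apart, too close to call. The change from B3LYP-D3(BJ)/def2-SVP to ωB97M-V/def2-TZVP moves the cyclopropyl member's barrier by +4.4 kcal/mol and the 2-chlorophenyl member's by +3.8 kcal/mol: the gap (the 2-chlorophenyl member's barrier less the cyclopropyl member's) goes from +1.2 kcal/mol to +0.6 kcal/mol and so moves by 0.6 kcal/mol. Taking the counted pairs of the class together, 258 pairs of 264 reactions, a gap moves by 0.5 kcal/mol in the median where a barrier moves by 4.9 kcal/mol (sizes alone), and by 1.0 kcal/mol or less in eight pairs of ten; counted over the 180 pairs whose gap is called at B3LYP-D3(BJ)/def2-SVP: the same order at ωB97M-V/def2-TZVP in 148, the other order in 1, too close to call in 31; the count holds this pair too. When a further pair of the class is taken up, the gap at ωB97M-V/def2-TZVP is usually found within 1.0 kcal/mol of the gap at B3LYP-D3(BJ)/def2-SVP; the barriers themselves move at least twice as far: 4.9 kcal/mol in the median against 0.5 kcal/mol; how true either level is lies outside these numbers. Worked on this pair: a move of 0.6 kcal/mol, within the 1.0 kcal/mol that eight of ten keep; the cyclopropyl member has the lower barrier at B3LYP-D3(BJ)/def2-SVP; at ωB97M-V/def2-TZVP the two are too close to call.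

How often such an estimate holds was counted on some computed cases of the class; for further cases it may hold less often.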